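At the reactant end of the path two molecules have met, and every bond is still as drawn on the left of this scheme: `N#Cc1cccc([C:6]#[N+:7][O-:1])c1.CO[C:9]#[CH:2]>>CO[c:9]1[c:6](-c2cccc(C#N)c2)[n:7][o:1][cH:2]1`. The step drawn here, read from left to right, is a 1,3-dipolar cycloaddition of a nitrile oxide to an alkyne.

Reading this as a synthetic chemist, I start with the nitrile oxide, `N#Cc1cccc([C:6]#[N+:7][O-:1])c1`. Its working end is a chain of three atoms, C6, N7 and O1. C6 is triple-bonded to N7, N7 carries the formal positive charge and O1 carries the formal negative charge. C6 also bears a benzene ring, and that ring has a cyano group meta to C6. The cyano group takes no part in the drawn change and stands at the same ring position in the product.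

The alkyne is `CO[C:9]#[CH:2]`, a terminal alkyne. Its triple bond runs between C9 and C2. C9 bears a methoxy group, attached through its oxygen, and C2 bears one hydrogen.

Two bonds form in the same step. C6-C9 is a new bond between the nitrile oxide carbon and the alkyne carbon with the methoxy group. O1-C2 is a new bond between the nitrile oxide oxygen and the alkyne carbon with the hydrogen. No bond breaks in the drawing. C6-N7 and C9-C2 are triple bonds on the left of the arrow and ring bonds on the right, and N7-O1 is drawn as a single bond on both sides.

The product is `CO[c:9]1[cH:2][o:1][n:7][c:6]1-c1cccc(C#N)c1`. Its new ring has five atoms, running from O1 to N7, C6, C9 and C2, and back to O1. C6 holds the benzene ring with its cyano group, C9 holds the methoxy group and C2 holds the hydrogen. The methoxy carbon therefore sits between the aryl-bearing carbon and the carbon with the hydrogen, and that hydrogen-bearing carbon is attached to the ring oxygen.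

At the saddle point the reacting atoms form a ring of five atoms. How far have the two new bonds come when the path reaches that point, and where does this step stand among its like?

Energies are electronic, at B3LYP-D3(BJ)/def2-SVP in the gas phase, counted from the complex of the two partners; how far a bond has come means the share made of its change in Wiberg bond order between the path's two ends. 18.4 kcal/mol is the barrier, -78.4 kcal/mol the reaction energy. The saddle point in numbers: C6-C9 2.25 Å (bond order 0.26) and O1-C2 2.33 Å (bond order 0.21). There the two forming bonds have come 20% of their way on the mean; in its class, 158 steps computed alike, the median is 18% and eight of ten lie between 16% and 20%: this step lies at the upper edge of that span, within a point of its end. Up to a reaction energy of -76.0 kcal/mol, their median, these steps make up the more downhill half, with saddle points at a median of 17%; the other half at 19%: in this class the bonds have come less far at the saddle points of the more downhill steps; this step is of the more downhill half. Three classes computed alike, in the order of their median reaction energies, each with that median and with the median of how far the bonds have come at its saddle points: this step's own class, 158 steps: -76.0 kcal/mol, 18%; 37 steps of the kind a [2+2] cycloaddition of two ketenes to a cyclobutane-1,3-dione: -27.5 kcal/mol, 39%; 171 steps of the kind a 1,3-shift of a silyl group from carbon to oxygen: -7.8 kcal/mol, 54%. On a next step of this step's class allow for 2 points to either side of the class's median: eight of ten or more of its steps lie within that; less far the more downhill that next step is.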